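The forecaster could see the two drawn structures, the list of bonds that change, the level and the medium; it could see no energy, no length and no bond order from the calculation. The reaction as drawn is `O=[C:2](C(F)(F)F)[O-:9].Fc1ccc([CH2:5][Br:3])cc1>>O=[C:2](C(F)(F)F)[O:9][CH2:5]c1ccc(F)cc1.[Br-:3]`. To fix the names, partner A is `O=[C:2]([O-:9])C(F)(F)F`, which bears C2 and O9, and partner B is `Fc1ccc([CH2:5][Br:3])cc1`, which bears Br3 and C5. Partner A is an anion whose carboxylate carbon C2 bears a trifluoromethyl group, and partner B is a benzyl bromide with a fluorine atom opposite the methylene carbon C5. In the step O9-C5 forms and C5-Br3 breaks, and bromide leaves as a free anion.

From these structures the forecaster reasoned that partner A would be a weak nucleophile. It reasoned that the negative charge would be spread over both oxygen atoms, and that the trifluoromethyl group would pull electron density away from them. Partner B was thought to be a good electrophile. The forecaster argued that the ring next to C5 should stabilise a partly bonded carbon, and that bromide should leave readily. The ring fluorine was expected to change little. The forecaster assumed a well solvated complex of ion and molecule as the starting point, and it reasoned that spreading the charge over the transition state would cost some of that stabilisation. The barrier was expected to reflect the weak nucleophile against the good electrophile. For the geometry, the forecaster inferred that the forming bond would still be long and that the breaking bond would be stretched only in part. Weighing the one against the other, the forecaster concluded that the transition state would be central.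

The geometry comes before any energy. In the optimised reactant complex the bond to bromine stands as C5-Br3 at 2.02 Å at the reactant end of the path. The saddle point, which carries a single imaginary frequency of 264i cm-1, has O9-C5 at 2.20 Å at the transition state. On that distance, the forecast of 2.08 Å for O9-C5 is 0.12 Å shorter than the calculated value and counts as a hit. The leaving group's bond is found as C5-Br3 at 2.66 Å. The forecast of 2.42 Å for C5-Br3 is 0.24 Å shorter than the calculated value. The three reacting atoms make an angle O9-C5-Br3 of 162° at the transition state.

How far the two bonds have come is a question for bond orders and charges, and a convention is needed: the charges are IAO charges and the bond orders are of Wiberg's kind, in the IAO basis, at B3LYP-D3(BJ)/ma-def2-SVP (with p functions on hydrogen). The analysis yields an O9-C5 bond order of 0.23 at the transition state and a C5-Br3 bond order of 0.35. Expressed as progress, O9-C5 has made 27% of its change in bond order, and C5-Br3 has made 62% of its change in bond order. Bromine carries a charge of -0.16 e on Br3 at the reactant end of the path and a charge of -0.71 e on Br3 at the transition state. Between the molecules, partner A has given up 0.21 e of charge at the transition state. Over both bonds, on average the two forming and breaking bonds stand at 44% of their change in bond order at the transition state. As to where the saddle point lies along the path, the blind forecast that the transition state would be central holds: this is a central transition state.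

The energies remain, and they too need a convention: unless something else is named, an energy here is an electronic energy at ωB97M-V/def2-TZVP on geometries from B3LYP-D3(BJ)/ma-def2-SVP (with p functions on hydrogen) in a conductor-like polarizable continuum model of acetonitrile, and a barrier is counted from the complex of the two partners; the geometries were optimised in that medium too. Between the two ends of the path the calculation finds a reaction energy in electronic energy between the minima at the two ends of the path at ωB97M-V/def2-TZVP//B3LYP-D3(BJ)/ma-def2-SVP (with p functions on hydrogen) in a conductor-like polarizable continuum model of acetonitrile that comes to -8.2 kcal/mol. A decomposition at the saddle point is available from the separated molecules: the 0.3 kcal/mol of electronic energy to distort partner A, the 15.3 kcal/mol of electronic energy to distort partner B and the electronic interaction energy of -7.0 kcal/mol between them add up to the barrier of 8.6 kcal/mol in electronic energy above the separated molecules at B3LYP-D3(BJ)/ma-def2-SVP (with p functions on hydrogen) in a conductor-like polarizable continuum model of acetonitrile. From the complex, the climb to the saddle point is a barrier in electronic energy above the complex of the two partners at ωB97M-V/def2-TZVP//B3LYP-D3(BJ)/ma-def2-SVP (with p functions on hydrogen) in a conductor-like polarizable continuum model of acetonitrile that comes to 17.6 kcal/mol. Against this value, the blind forecast of 21.5 kcal/mol for the barrier in electronic energy above the complex of the two partners at ωB97M-V/def2-TZVP//B3LYP-D3(BJ)/ma-def2-SVP (with p functions on hydrogen) in a conductor-like polarizable continuum model of acetonitrile lies 3.9 kcal/mol over the calculated value.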